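Take the groups on the reacting atoms as they stand in `c1ccc([C:5]#[N+:2][CH2-:9])cc1.CCOC[C:1]#[CH:6]>>CCOC[C:1]1=[CH:6][C:5](c2ccccc2)=[N:2][CH2:9]1`. In the nitrile ylide `c1ccc([C:5]#[N+:2][CH2-:9])cc1`, C5 carries a phenyl group and has no hydrogen. N2, next to it, bears a formal positive charge and no substituent of its own beyond its two neighbours in the chain. C9 is a methylene end with two hydrogens and a formal negative charge. In the alkyne `CCOC[C:1]#[CH:6]`, C6 is the terminal carbon and carries one hydrogen. C1 carries the ethoxymethyl group: a methylene sits directly on C1, then comes the ether oxygen, then the ethyl group.

The step drawn here, read from left to right, is a 1,3-dipolar cycloaddition of a nitrile ylide to an alkyne.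

Which atoms of the two partners meet? The two ends of the chain in `[CH2-:9][N+:2]#[C:5]c1ccccc1` are C5 and C9, and the two carbons of the triple bond in `[CH:6]#[C:1]COCC` are C6 and C1. As drawn in the product, C5-C6 forms at the terminal carbon of the alkyne, so the phenyl-bearing carbon ends up joined to the carbon with the hydrogen. C9-C1 forms at the other carbon, so the methylene end ends up joined to the carbon with the ethoxymethyl group.

What happens to the bonds already there? C6-C1, a triple bond in the alkyne, is a double bond in the product, and so is C5-N2, drawn as a triple bond in the ylide. C9-N2 is drawn as a single bond on both sides. The drawing shows no bond breaking, and two bonds form.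

What does the product look like? The new ring of `CCOC[C:1]1=[CH:6][C:5](c2ccccc2)=[N:2][CH2:9]1` has five atoms, four of them carbon and one nitrogen. Going round it, the atoms run C1, C6, C5, N2, C9 and back to C1.

Where do the groups end up? Each stays on the atom that carried it. C1 keeps the ethoxymethyl group, C5 the phenyl group, C6 its one hydrogen and C9 its two hydrogens. The formal charges of the ylide are gone from the drawing of the product.

Energies are electronic, at B3LYP-D3(BJ)/def2-SVP in the gas phase, counted from the complex of the two partners; how far a bond has come means the share made of its change in Wiberg bond order between the path's two ends. The barrier comes to 8.7 kcal/mol, the reaction energy to -90.4 kcal/mol. The saddle point in numbers: C5-C6 2.42 Å (bond order 0.21) and C9-C1 2.57 Å (bond order 0.18). At the saddle point the two forming bonds have come 18% of their way on the mean; its class, 94 steps computed alike, has a median of 18%, with eight of ten from 15% to 20%: this step lies inside that span. Cut in two at their median reaction energy, -88.7 kcal/mol, these steps part so: the more downhill half has its saddle points at a median of 17%, the other half at 19%: in this class the bonds have come less far at the saddle points of the more downhill steps; this step is of the more downhill half. Three classes, computed alike and ordered by their median reaction energies, each with that median and, behind it, the median of how far the bonds have come at its saddle points: this step's own class, 94 steps: -88.7 kcal/mol, 18%; 212 steps of the kind a 1,3-dipolar cycloaddition of an azimine to an alkene: -29.1 kcal/mol, 38%; 376 steps of the kind a [1,7]-sigmatropic hydrogen shift: -0.7 kcal/mol, 50%. A next step of this step's class has 3 points to allow for around the class's median: eight of ten or more of its steps keep within that; less far the more downhill that next step is.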